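`COC(=O)[C:1](C#N)=[N+:6]=[N-:8].CS[CH:3]=[CH2:9]`

A methyl ester group and a cyano group sit on the diazo carbon C1, and a methylthio group sits on the alkene carbon C3, in the reaction `COC(=O)[C:1](C#N)=[N+:6]=[N-:8].CS[CH:3]=[CH2:9]>>COC(=O)[C@@:1]1(C#N)[N:6]=[N:8][C@@H:3](SC)[CH2:9]1`. As drawn, from left to right, this step is a 1,3-dipolar cycloaddition of a diazo compound to an alkene. The diazo compound, `COC(=O)[C:1](C#N)=[N+:6]=[N-:8]`, holds a chain of three reacting atoms: C1, N6 and N8. C1 carries no hydrogen, and its three neighbours are the ester carbon, the cyano carbon and N6. N6 is the central atom of the chain and bears a formal positive charge, while N8 is the end of the chain and bears a formal negative charge. As drawn, a double bond joins C1 to N6, and another joins N6 to N8. The ester group is attached to C1 through its carbonyl carbon and the cyano group through its carbon, and none of their own bonds changes. The alkene, `[CH2:9]=[CH:3]SC`, offers two reacting atoms, C3 and C9, joined by a double bond. C3 bears one hydrogen and the sulfur of the methylthio group, and C9 is a methylene end with two hydrogens. Two bonds form between the molecules. C1-C9 forms between the diazo carbon and the methylene end. N8-C3 forms between the end nitrogen and the carbon that bears sulfur. C1-N6 drops to a single bond, and C9-C3 drops to a single bond. New in the product, `COC(=O)[C@:1]1(C#N)[CH2:9][C@H:3](SC)[N:8]=[N:6]1`, is a ring of five atoms that holds a nitrogen-nitrogen double bond and carries no formal charge. C1 now bears the ester and cyano groups on a saturated ring carbon, C3 bears the methylthio group and one hydrogen, and the drawn structure specifies the configuration at each of these two carbons. In this class two molecules meet at the saddle point; level, geometries and harmonic frequencies: B3LYP-D3(BJ)/def2-SVP; ideal gases, 298.15 K, 1 atm each; barriers count from the separated molecules. A Gibbs free energy of activation adds to the electronic barrier the changes in zero-point energy, thermal enthalpy and, times minus the temperature, entropy. In electronic energy 16.8 kcal/mol, in free energy 30.9 kcal/mol: this reaction's correction comes to +14.1 kcal/mol. Two molecules become one unit at the saddle point, so free motion turns into vibration: the entropy term alone comes to +13.6 kcal/mol. Four in five of 641 counted reactions of the class show a correction from +13.4 kcal/mol to +15.5 kcal/mol, median +14.4 kcal/mol; here it lies inside that range. A margin of 1.1 kcal/mol around the electronic barrier plus 14.4 kcal/mol took in at least four in five of these reactions: keep it for a further reaction. Here: 31.2 kcal/mol by the sum, 30.9 kcal/mol by the calculation: 0.3 kcal/mol apart, inside the margin.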